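I need two new bonds in `CC(C)/[CH:5]=[S+:2]/[O-:7].CC(=O)[C:9]#[CH:3]>>CC(=O)[C:9]1=[CH:3][C@H:5](C(C)C)[S:2][O:7]1`: C5-C3 and O7-C9. I write them down and commit to them. C5-S2 drops to a single bond. C3-C9 starts as a triple bond in the alkyne and stands as a double bond in the product. The step drawn here, read from left to right, is a 1,3-dipolar cycloaddition of a sulfine (a thiocarbonyl oxide) to an alkyne.

Now I read the partners. C5 carries the isopropyl group and one hydrogen, and it is double-bonded to S2. S2 bears the formal positive charge, O7 the formal negative charge. C9 carries the acetyl group. C3 is the terminal alkyne carbon with its hydrogen. So C5 pairs with the hydrogen-bearing end of the triple bond, and O7 pairs with the carbon that holds the acetyl group. I count the atoms in play: C5, S2, O7, C9 and C3. At the saddle point the reacting atoms form a ring of five atoms.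

The saddle point and the minima on both sides were optimised at B3LYP-D3(BJ)/def2-SVP in the gas phase. B3LYP/6-31G(d) and ωB97X-D/def2-SVP are single points on those geometries. So I have three levels and one saddle point. What does each single point do to the barrier? Which way, and by how much? And how high is the barrier at each level?

Before any number I fix my ground: unless something else is named, an energy here is an electronic energy at B3LYP-D3(BJ)/def2-SVP in the gas phase, and a barrier is counted from the separated molecules.

In the calculation, set against B3LYP-D3(BJ)/def2-SVP, B3LYP/6-31G(d)//B3LYP-D3(BJ)/def2-SVP raises the barrier, counted from the separated molecules, by 7.7 kcal/mol, both in electronic energy in the gas phase. Computed as a single point, set against B3LYP-D3(BJ)/def2-SVP, ωB97X-D/def2-SVP//B3LYP-D3(BJ)/def2-SVP raises the barrier, counted from the separated molecules, by 5.6 kcal/mol, both in electronic energy in the gas phase.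

Those are the shifts. I still owe myself the barriers themselves, in the same order of levels, with the geometry's own level at the head. Across the three, the barrier in electronic energy above the separated molecules in the gas phase, always with the saddle point and the minima on both sides as optimised at B3LYP-D3(BJ)/def2-SVP, comes to 5.9 kcal/mol at B3LYP-D3(BJ)/def2-SVP, 13.6 kcal/mol at B3LYP/6-31G(d) and 11.5 kcal/mol at ωB97X-D/def2-SVP.

The same three levels remain for the other side of the step. What lies between the reactants and the product? I begin with a reaction energy of -71.0 kcal/mol in electronic energy between the separate, relaxed molecules of the two sides at B3LYP-D3(BJ)/def2-SVP in the gas phase. Then I note a reaction energy of -61.1 kcal/mol in electronic energy between the separate, relaxed molecules of the two sides at B3LYP/6-31G(d)//B3LYP-D3(BJ)/def2-SVP in the gas phase. I close with a reaction energy of -74.9 kcal/mol in electronic energy between the separate, relaxed molecules of the two sides at ωB97X-D/def2-SVP//B3LYP-D3(BJ)/def2-SVP in the gas phase. Outside that comparison, ωB97M-V/def2-TZVP, which benchmarks usually find more accurate, gives this step a barrier of 17.3 kcal/mol and a reaction energy of -57.1 kcal/mol on the same geometries.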